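How high is the barrier for `CC(=O)N(C)c1cccc[c:5]1[N+:4]#[C-:3]>>CC(=O)N(C)c1cccc[c:5]1[C:3]#[N:4]`, and how far does it differ from one surrounding to another?

C5-C3 has to form and C5-N4 has to break, and those two bonds are the whole list of changes. Start with the reactant as drawn. C5 is a carbon of the six-membered benzene ring, and it carries the isocyano group through N4. C3 is the far end of that group: it is bonded to N4 alone, and N4 stands between C5 and C3. Formally N4 bears a plus and C3 a minus.

Now read the product. C5 stands in the same ring, but it carries C3, and N4 has become the far end, bonded to C3 alone. That is a cyano group, and neither atom bears a formal charge in it. Notice what stays: N4 and C3 are joined by a triple bond on both sides of the arrow, so the two-atom unit keeps its connection and is attached to the ring by its other end. C5 has one bond to this unit in each structure; the ring carbon exchanges one partner for the other in the same step.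

On the neighbouring ring carbon sits the amide nitrogen, which bears a methyl group and an acetyl group. That substituent is drawn identically in reactant and product, and no bond in it stands among the changes. The other four ring carbons carry their hydrogens on both sides. No atom enters or leaves, so reactant and product are isomers, and one molecule does all of this alone.

No structure was relaxed in a solvent: each number there rests on single points at the gas-phase geometries and is set against the gas phase; energies are electronic, at B3LYP-D3(BJ)/def2-SVP, the barrier counted from the minimum at the reactant end of the path; 0.5 kcal/mol or less counts as about the same.

For this step the calculation gives a barrier of 41.1 kcal/mol in the gas phase.

For acetonitrile, the conductor-like model raises the barrier by 1.1 kcal/mol; SMD raises it by 0.5 kcal/mol: the second counts as about the same as in the gas phase.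

For toluene, the conductor-like model raises the barrier by 0.6 kcal/mol; SMD raises it by 0.2 kcal/mol: the second counts as about the same as in the gas phase.

Between the two solvents in the conductor-like model the barrier differs by 0.5 kcal/mol, which counts as about the same.

The charges are IAO charges.

The labelled atoms are C5, the ring carbon that carries the isocyano nitrogen in the reactant, N4, that nitrogen, and C3, the terminal carbon of the isocyano group; at them C5-N4 breaks and C5-C3 forms.

At the transition state the labelled atoms bear about as much charge, signs aside, as at the reactant end of the path.

Of every 100 steps computed alike whose labelled atoms bear about as much charge, signs aside, at the transition state, acetonitrile in the conductor-like model lowers the barrier in 51, leaves it about the same in 33 and raises it in 16: this step is one of the 16 with the higher barrier; in SMD acetonitrile leaves this step's barrier about the same.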